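`FC(F)(F)[C:5]1=[C:9](c2ccccc2Cl)[CH2:2][N:4]=[N:1][CH2:3]1`

A trifluoromethyl group stands on C5 and an ortho-chlorophenyl group on C9, and these two carbons share the double bond of the ring. The chlorine of the aryl group is bonded to the ring carbon next to the one attached to C9. Each of C5 and C9 has a methylene carbon as its other ring neighbour: C3 on C5, C2 on C9. The reaction as drawn is `FC(F)(F)[C:5]1=[C:9](c2ccccc2Cl)[CH2:2][N:4]=[N:1][CH2:3]1>>FC(F)(F)[C:5]([C:9](c1ccccc1Cl)=[CH2:2])=[CH2:3].[N:4]#[N:1]`. The step drawn here, read from left to right, is a retro-Diels-Alder loss of dinitrogen from a 3,6-dihydropyridazine to a diene.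

The reactant, `FC(F)(F)[C:5]1=[C:9](c2ccccc2Cl)[CH2:2][N:4]=[N:1][CH2:3]1`, is a six-membered ring of four carbons and two adjacent nitrogens. Its atoms N1 and N4 are joined by a double bond. The two methylene carbons carry two hydrogens each and no other substituent. The two sides of the ring differ as drawn, with C2 attached to the aryl-bearing carbon and C3 to the carbon bearing the trifluoromethyl group.

The product side holds two separate molecules. One is the open-chain diene `[CH2:2]=[C:9]([C:5](=[CH2:3])C(F)(F)F)c1ccccc1Cl`, whose four-carbon backbone runs C2, C9, C5, C3 without a branch in that chain, with methylene ends at C2 and C3. The other is dinitrogen, `[N:4]#[N:1]`, which consists of N1 and N4 alone.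

C2-N4 breaks and C3-N1 breaks, and the ring is open. C2-C9 rises to a double bond, and C5-C3 rises to a double bond. C9-C5 drops to a single bond, the link between the two new double bonds. N1-N4 becomes the triple bond of dinitrogen.

A reaction energy is the difference between the separate, relaxed molecules of the two sides; the two levels differ in how the energy is computed, not in the structures: the geometries are those of B3LYP-D3(BJ)/def2-SVP; the comparison is of electronic energies in the gas phase. From B3LYP/def2-SVP to B3LYP-D3(BJ)/def2-SVP this step's reaction energy goes from -32.4 kcal/mol to -28.7 kcal/mol; the shift is +3.7 kcal/mol. Among the 345 steps counted for this class, the same change of level shifts the reaction energy by +3.9 kcal/mol in the median, by +3.3 kcal/mol to +5.6 kcal/mol in eight of ten; this step is among those counted and lies inside that span. On a further step of the class, the class's rule gives that step's reaction energy at B3LYP-D3(BJ)/def2-SVP as the one at B3LYP/def2-SVP plus 3.9 kcal/mol, usually to within 1.7 kcal/mol, that span's farthest reach from its median; the margin tells how well the one level can stand in for the other in this class, not how accurate either is. Worked on this step, -32.4 kcal/mol plus 3.9 kcal/mol makes -28.5 kcal/mol; the value computed at B3LYP-D3(BJ)/def2-SVP is -28.7 kcal/mol; the two values lie 0.2 kcal/mol apart, inside the margin.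

How often such an estimate holds was counted on some computed cases of the class; for further cases it may hold less often.

With the geometries unchanged, a better level, ωB97M-V/def2-TZVP, gives this step a reaction energy of -35.2 kcal/mol.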